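`C=C[C:3]#[N+:9][O-:1].COC(=O)[C:2]1=[CH:6]CCC1=O>>C=C[C:3]1=[N:9][O:1][C@@H:6]2CCC(=O)[C@:2]12C(=O)OC`

`C=C[C:3]#[N+:9][O-:1].C[C:2]1=[CH:6]CCC1=O>>C=C[C:3]1=[N:9][O:1][C@H:6]2CCC(=O)[C@@:2]12C`

Read from left to right, both reactions drawn here are of one class: each is a 1,3-dipolar cycloaddition of a nitrile oxide to an alkene.

The two structures differ at one position: the methoxycarbonyl member carries a methoxycarbonyl group on C2, where the methyl member carries a methyl group. Nothing else in the reactants differs. One partner is the same molecule in both reactions, a nitrile oxide whose carbon C3 bears a vinyl group and is triple-bonded to N9. N9 is bonded to the terminal oxygen O1, and the drawing places a formal positive charge on N9 and a formal negative charge on O1. The other partner is a ring of five carbon atoms that holds a ketone carbonyl group and the double bond C2-C6. C2 stands between C6 and the ketone carbon and bears the varied group, while C6 bears one hydrogen and is joined to a ring methylene group.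

In both reactions two bonds form, C3-C2 and O1-C6, and no bond breaks as drawn. C3-N9 drops to a double bond, and C2-C6 drops to a single bond. The varied group sits directly on a reacting atom: C2 is an end of the new bond C3-C2.

Each product is a fused bicycle. A new five-membered ring of C3, N9, O1, C6 and C2 shares the C2-C6 bond with the carbon ring. C3 keeps its vinyl group, and C2 now has four bonds to carbon: to C3, to C6, to the ketone carbon and to the varied group. The ketone stands unchanged in both products.

Both media are asked on one set of geometries, optimised in the gas phase; electronic energy and the level B3LYP-D3(BJ)/def2-SVP hold for every barrier here; no lower barrier is named where the two lie within 1.0 kcal/mol; the zero of both barriers is the separated molecules.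

The methoxycarbonyl member's barrier stands at 3.5 kcal/mol and the methyl member's at 7.8 kcal/mol in the gas phase; the gap is 4.3 kcal/mol, and the lower barrier is the methoxycarbonyl member's.

The methoxycarbonyl member comes to a barrier of 7.0 kcal/mol in a conductor-like polarizable continuum model of acetonitrile, the methyl member to one of 10.6 kcal/mol; the methoxycarbonyl member's is the lower by 3.6 kcal/mol.

From the gas phase to the conductor-like model of acetonitrile the methoxycarbonyl member's barrier moves by +3.5 kcal/mol and the methyl member's by +2.8 kcal/mol; the gap between the two, counted as the methyl member's barrier less the methoxycarbonyl member's, changes from +4.3 kcal/mol to +3.6 kcal/mol, by 0.7 kcal/mol.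

Taking the counted pairs of the class together, 781 pairs of 884 reactions, the median size of a barrier's move is 1.6 kcal/mol, that of a gap's move 0.3 kcal/mol; 0.7 kcal/mol or less holds for eight of ten gaps; 445 of the pairs have a gap that is called in the gas phase: in the conductor-like model of acetonitrile the order is kept in 388 of these, turned round in 1 and too close to call in 56; the count holds this pair too.

Turning to a further pair of the class, what the gap is in the gas phase serves as the estimate in the conductor-like model of acetonitrile, and 0.7 kcal/mol is what eight of ten keep within; the barriers themselves move at least twice as far: 1.6 kcal/mol in the median against 0.3 kcal/mol; what is counted is how the change of medium carries through a pair, not the error of the continuum model.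

This pair's own move of the gap, 0.7 kcal/mol, lies within the 0.7 kcal/mol of eight in ten; the methoxycarbonyl member has the lower barrier in the gas phase and in the conductor-like model of acetonitrile alike: the order holds.

How often such an estimate holds was counted on some computed cases of the class; for further cases it may hold less often.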